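What actually happens, step by step, when this bicycle falls apart: `C1CC1[C@@H]1C[C@H:3]2[CH:6]=[CH:5][C@@H:9]1[N:1]=[N:8]2>>C1CC1[C@@H]1C[CH:3]=[CH:6][CH:5]=[CH:9]1.[N:8]#[N:1]`?

Let us go slowly and begin with the drawing. The cyclopropyl group sits on the ring carbon next to C9. That carbon is joined to a methylene, and the methylene is joined to C3. C3 is bonded to N8 and C9 is bonded to N1, while N1 and N8 share a double bond. C6 and C5 share a carbon-carbon double bond, with C6 bonded to C3 and C5 bonded to C9. Two bonds break, C3-N8 and N1-C9, and N1 and N8 leave as dinitrogen.

The step drawn here, read from left to right, is a retro-Diels-Alder loss of dinitrogen from the bicyclic adduct of an azine and an alkene.

Now reason as the forecaster did, with the structures alone. From the structures one would expect a large driving force, since a very stable diatomic molecule would leave, and the transition state should then come early. The forecaster reasoned that the double bond already present between N1 and N8 should make this loss easy, and it guessed a barrier from that. The C5-C6 double bond should line up with the breaking bonds in a six-electron cyclic shift. The forecaster judged the cyclopropyl group too weak an influence to separate the two bonds, and it expected C3-N8 and N1-C9 to change together. The path should run in a single stage, in one continuous descent.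

Now we can walk along the path. A word on the numbers: what follows is electronic energy at B3LYP-D3(BJ)/def2-SVP in the gas phase wherever nothing else is named, with each barrier counted from the minimum at the reactant end of the path. The bond orders are of Wiberg's kind, in the IAO basis.

Keep your eye on C3-N8 and N1-C9: 4% into the stretch of the path in which the bonds change, the electronic energy at B3LYP-D3(BJ)/def2-SVP in the gas phase stands at 1.8 kcal/mol above the minimum at the reactant end of the path; C3-N8 is 1.61 Å long (bond order 0.85), N1-C9 is 1.60 Å long (0.85).

Where does the transition state lie? The transition state comes at 26% of the stretch of the path in which the bonds change. The blind forecast that the transition state would be early holds: the two breaking bonds have made 37% of their change in bond order at the transition state, on average: by that measure (under 40% early, over 60% late) it is early; where it lies on the way, in per cent of the stretch, is another measure.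

And do the two bonds change together or one after the other? The blind forecast that the two bonds would change together along the path holds: along the path C3-N8 and N1-C9 change together. Bond by bond, C3-N8 is half changed at 34% of the stretch of the path in which the bonds change, and N1-C9 is half changed at 35% of that stretch.

How high is the saddle point? The calculation assigns it a barrier in electronic energy above the minimum at the reactant end of the path at ωB97M-V/def2-TZVP//B3LYP-D3(BJ)/def2-SVP in the gas phase that comes to 10.3 kcal/mol. The path's own profile has a barrier in electronic energy above the minimum at the reactant end of the path at B3LYP-D3(BJ)/def2-SVP in the gas phase that comes to 6.8 kcal/mol. The blind forecast of 24.0 kcal/mol for the barrier in electronic energy above the minimum at the reactant end of the path at B3LYP-D3(BJ)/def2-SVP in the gas phase lies 17.2 kcal/mol over the calculated value.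

As for the shape of the profile, the blind forecast that the path would run in one stage holds: the path has a single stage.

Return now to C3-N8 and N1-C9: 97% into the stretch of the path in which the bonds change, the electronic energy at B3LYP-D3(BJ)/def2-SVP in the gas phase stands at 24.3 kcal/mol below the minimum at the reactant end of the path; C3-N8 is 2.53 Å long (bond order 0.05), N1-C9 is 2.50 Å long (0.05).

The point at 97% of that stretch is not the path's end: its energy stands 12.6 kcal/mol above the minimum at the product end of the path. Overall the step has a reaction energy in electronic energy between the minima at the two ends of the path at B3LYP-D3(BJ)/def2-SVP in the gas phase that comes to -36.9 kcal/mol.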